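`COC(=O)c1ccc([C:3]2=[C:5](C#N)[C@@H:4]3O[C@H:9]2[CH:7]=[CH:2]3)cc1`

The bonds that have to break are C4-C2 and C9-C7, and the step they belong to is `COC(=O)c1ccc([C:3]2=[C:5](C#N)[C@@H:4]3O[C@H:9]2[CH:7]=[CH:2]3)cc1>>COC(=O)c1ccc(-[c:3]2[c:5](C#N)[cH:4]o[cH:9]2)cc1.[CH:2]#[CH:7]`. The step drawn here, read from left to right, is a retro-Diels-Alder loss of an alkyne from a 7-oxanorbornadiene to a furan.

Left side first. The reactant is a bicycle: a six-membered carbon ring with a single oxygen bridge spanning two opposite ring atoms. Those two bridgeheads are C4 and C9, each carrying one hydrogen and each bonded to the bridging oxygen. The frame holds two carbon-carbon double bonds, C5-C3 and C7-C2. C5 is attached to C4 and carries the cyano group. C3 is attached to C9 and carries a phenyl ring, which has a methyl ester para to the point of attachment. C2 is attached to C4, C7 is attached to C9, and each of these two carbons carries one hydrogen.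

Right side: two molecules. One is the furan, a five-membered ring of four carbons and one oxygen, and its ring runs from the oxygen through C4, C5, C3 and C9 back to the oxygen. The other is ethyne, made up of C2 and C7 and their hydrogens.

No new pair of atoms gets bonded here; beyond the two breaks, the changes lie in bonds already present. Writing the furan with localised double bonds, C4-C5 rises to a double bond, C3-C9 rises to a double bond, and C5-C3 drops to a single bond. C7-C2, a double bond in the reactant, is the triple bond of ethyne.

A reaction energy is the difference between the separate, relaxed molecules of the two sides; both levels are run on one set of geometries, from B3LYP-D3(BJ)/def2-SVP; the energies are electronic, in the gas phase. This step's reaction energy reads 13.5 kcal/mol at B3LYP/def2-SVP and 19.4 kcal/mol at B3LYP-D3(BJ)/def2-SVP; the shift is +5.9 kcal/mol. For this class (242 counted steps), the shift has a median of +7.0 kcal/mol, eight of ten from +5.5 kcal/mol to +10.2 kcal/mol; this step is among those counted and lies inside that span. As to a further step of the class, add 7.0 kcal/mol to the value at B3LYP/def2-SVP, and the result estimates its reaction energy at B3LYP-D3(BJ)/def2-SVP, allowing 3.2 kcal/mol, that span's farthest reach from its median; the margin is on the shift between the two levels alone, not on how accurate either level is. For this step the rule yields 13.5 kcal/mol plus 7.0 kcal/mol, that is 20.5 kcal/mol; the value computed at B3LYP-D3(BJ)/def2-SVP is 19.4 kcal/mol; 1.1 kcal/mol apart, inside the margin.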